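`O[c:3]1n([CH3:8])[cH:7][cH:2][cH:5]1`

Bonds made and broken in this step: C8-H8 breaks and C7-H8 forms. That is the whole event as far as atoms moving goes. H8 starts on the methyl carbon C8, which hangs on the ring nitrogen, and ends on C7, the ring carbon next to that same nitrogen. Reactant is `Cn1cccc1O`, product is `[CH2-][N+]1=C(O)C=CC1`; with labels, `O[c:3]1n([CH3:8])[cH:7][cH:2][cH:5]1>>O[C:3]1=[N+]([CH2-:8])[CH2:7][CH:2]=[CH:5]1`.

Reading the drawings: the nitrogen sits between C8 and C7, so H8 hops across one atom. At the saddle point the reacting atoms form a ring of four atoms. In the product C8 is a methylene end carrying a formal negative charge, the nitrogen carries a formal positive charge and is drawn with a double bond to C3, and C7 now holds two hydrogens. C3 keeps its hydroxyl group throughout.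

The saddle point and the minima on both sides were optimised at B3LYP-D3(BJ)/def2-SVP; every other level is a single point on those geometries. Convention for these notes: unless something else is named, an energy here is an electronic energy at B3LYP-D3(BJ)/def2-SVP in the gas phase, and a barrier is counted from the minimum at the reactant end of the path.

Questions for myself. How does the barrier respond when the level is swapped? Which way does each swap go? And does the reaction energy move as well?

Shifts, going through the levels by name. To start, in electronic energy in the gas phase, the change from B3LYP-D3(BJ)/def2-SVP to B3LYP/def2-SVP//B3LYP-D3(BJ)/def2-SVP moves the barrier, counted from the minimum at the reactant end of the path, by 0.3 kcal/mol, which counts as about the same. Next, in electronic energy in the gas phase, the change from B3LYP-D3(BJ)/def2-SVP to M06-2X/def2-TZVP//B3LYP-D3(BJ)/def2-SVP raises the barrier, counted from the minimum at the reactant end of the path, by 5.8 kcal/mol. Then, in electronic energy in the gas phase, the change from B3LYP-D3(BJ)/def2-SVP to ωB97M-V/def2-TZVP//B3LYP-D3(BJ)/def2-SVP raises the barrier, counted from the minimum at the reactant end of the path, by 3.8 kcal/mol.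

Now the barriers themselves in the same order: with the saddle point and the minima on both sides kept as optimised at B3LYP-D3(BJ)/def2-SVP, the barrier in electronic energy above the minimum at the reactant end of the path in the gas phase comes to 90.0 kcal/mol at B3LYP-D3(BJ)/def2-SVP, 90.3 kcal/mol at B3LYP/def2-SVP, 95.8 kcal/mol at M06-2X/def2-TZVP and 93.8 kcal/mol at ωB97M-V/def2-TZVP.

Reaction energies get their own paragraph. At the geometry's own level the calculation gives a reaction energy of 47.0 kcal/mol in electronic energy between the minima at the two ends of the path at B3LYP-D3(BJ)/def2-SVP in the gas phase. The second level in the list gives a reaction energy of 47.5 kcal/mol in electronic energy between the minima at the two ends of the path at B3LYP/def2-SVP//B3LYP-D3(BJ)/def2-SVP in the gas phase. The third gives a reaction energy of 50.7 kcal/mol in electronic energy between the minima at the two ends of the path at M06-2X/def2-TZVP//B3LYP-D3(BJ)/def2-SVP in the gas phase. For the fourth, the calculation gives a reaction energy of 51.2 kcal/mol in electronic energy between the minima at the two ends of the path at ωB97M-V/def2-TZVP//B3LYP-D3(BJ)/def2-SVP in the gas phase.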